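`CC[C:9](/[CH:6]=[CH:8]\[CH:4]=[CH2:3])=[CH2:1]>>CC[C:9]1=[CH:6][CH:8]=[CH:4][CH2:3][CH2:1]1`

`FC(F)(F)[C:9](/[CH:6]=[CH:8]\[CH:4]=[CH2:3])=[CH2:1]>>FC(F)(F)[C:9]1=[CH:6][CH:8]=[CH:4][CH2:3][CH2:1]1`

As drawn, from left to right, either reaction is a 6 pi electrocyclic ring closure.

Same skeleton in the ethyl member and the trifluoromethyl member: an open chain of six carbons, running C1, C9, C6, C8, C4, C3, with three double bonds alternating with two single bonds. The double bonds are C9-C1, C8-C6 and C3-C4, and C1 and C3 are methylene ends. C8-C6 is drawn cis, with C9 and C4 on one side of it.

The bond changes are the same in both members. The new bond C3-C1 forms between the two methylene ends and closes the chain into a ring. No bond breaks as drawn. C9-C1 drops to a single bond, C3-C4 drops to a single bond and C8-C6 drops to a single bond. C4-C8 rises to a double bond, and C6-C9 rises to a double bond.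

One group differs, and it sits on C9: an ethyl group in the ethyl member, a trifluoromethyl group in the trifluoromethyl member. C9 is the direct neighbour of C1, an atom of the new bond, and C9 itself gains no new neighbour and loses none.

Each product is a six-membered carbon ring with two double bonds joined by one single bond. In each, the group stays on C9, now a ring carbon of the double bond C6-C9, and C1 and C3 are adjacent ring methylene carbons.

The barriers are told in electronic energy, all of them at B3LYP-D3(BJ)/def2-SVP; the two barriers have one kind of zero: the reactant at its lowest located minimum; one set of geometries, from the gas phase, serves both media; two barriers that lie 1.0 kcal/mol or less apart count as too close to call.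

The barriers in the gas phase are 25.7 kcal/mol for the ethyl member and 24.0 kcal/mol for the trifluoromethyl member; the trifluoromethyl member's is the lower by 1.7 kcal/mol.

In a conductor-like polarizable continuum model of acetonitrile one finds a barrier of 26.1 kcal/mol for the ethyl member and of 23.6 kcal/mol for the trifluoromethyl member; the trifluoromethyl member's is the lower by 2.5 kcal/mol.

Going from the gas phase to the conductor-like model of acetonitrile, the barrier of the ethyl member moves by +0.4 kcal/mol, that of the trifluoromethyl member by -0.4 kcal/mol; the gap between the two, counted as the trifluoromethyl member's barrier less the ethyl member's, changes from -1.7 kcal/mol to -2.5 kcal/mol, by 0.8 kcal/mol.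

With 108 pairs of 88 reactions of this class counted, 0.2 kcal/mol is the median size of a barrier's move and 0.2 kcal/mol that of a gap's; eight of ten gaps move by 0.5 kcal/mol or less; among the 74 pairs with a called gap in the gas phase the order is the same in the conductor-like model of acetonitrile for 67, the other way round for none and too close to call for 7; the count holds this pair too.

If a further pair of this class is in question, what the gap is in the gas phase serves as the estimate in the conductor-like model of acetonitrile, and 0.5 kcal/mol is what eight of ten keep within; a barrier by itself moves by 0.2 kcal/mol in the median, no further than a gap (0.2 kcal/mol); these numbers leave aside how near the continuum model comes to the truth.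

Worked on this pair: a move of 0.8 kcal/mol, beyond the 0.5 kcal/mol that eight of ten keep; the order of the two holds, with the trifluoromethyl member the lower in the gas phase as in the conductor-like model of acetonitrile.

How often such an estimate holds was counted on some computed cases of the class; for further cases it may hold less often.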